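Groups on the reacting atoms, read straight off the drawing: `C[C:7](C[C:1](=O)[NH2:5])=[O:9]>>C[C:7]1([NH2:5])C[C:1](=O)[O:9]1`. A class means here the same pattern of bonds that form, break or change their order, between the same elements; its members are steps of two public data sets, computed anew. C7 is the ketone carbon of the reactant: it carries a methyl group, a double bond to O9 and the methylene group that links it to C1. C1 is the amide carbon: it carries that same methylene group, a carbonyl oxygen without a label, and N5, the nitrogen of a primary amide with two hydrogens on it. The reactant is a beta-keto amide, with one methylene group between its two carbonyl carbons, and N5 and O9 start out on different carbons. Nothing in the drawing carries a formal charge, on either side. The product is an isomer of the reactant: no atom leaves and none comes in.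

Four labelled atoms take part: C7, N5, C1 and O9. C1-N5 breaks, and the nitrogen leaves the amide carbon. C7-N5 forms, and N5 keeps its two hydrogens on the new carbon. C1-O9 forms. C7-O9 drops to a single bond, and O9 stays attached to C7. At the saddle point the reacting atoms form a ring of four atoms.

What is new in the product is a four-membered ring made of C7, O9, C1 and the methylene carbon: a beta-lactone. C7 now bears the methyl group, an amino group and two ring bonds, and C1 bears its carbonyl oxygen and two ring bonds.

On geometries from B3LYP-D3(BJ)/def2-SVP throughout: electronic energies in the gas phase, with barriers from the minimum at the reactant end of the path. The barrier of this step: 72.6 kcal/mol at B3LYP/def2-SVP; 71.9 kcal/mol at B3LYP-D3(BJ)/def2-SVP; the move, -0.7 kcal/mol. Over 96 steps of the class, computed alike, that change has a median of -0.3 kcal/mol; its middle eight tenths run from -1.0 kcal/mol to +0.2 kcal/mol: this step lies inside that span. The class's median move, -0.3 kcal/mol, is small: what counts on a next step of this class computed alike is the allowance: the barrier at B3LYP/def2-SVP with the median added came within 0.7 kcal/mol of the barrier at B3LYP-D3(BJ)/def2-SVP in eight of ten or more of these steps. For this step the sum is 72.3 kcal/mol and the barrier at B3LYP-D3(BJ)/def2-SVP 71.9 kcal/mol: 0.4 kcal/mol apart, within the allowance; taken as it is, the barrier at B3LYP/def2-SVP misses that at B3LYP-D3(BJ)/def2-SVP by 0.7 kcal/mol; this step is itself among the 96 steps counted.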